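`COc1cccc[c:9]1[O:8][C:2](SC)=[S:3]>>COc1cccc[c:9]1[S:3][C:2](SC)=[O:8]`

`CS[C:2](=[S:3])[O:8][c:9]1ccccc1[N+](=O)[O-]>>CS[C:2]([S:3][c:9]1ccccc1[N+](=O)[O-])=[O:8]`

The two reactions shown share their class: either one, taken from left to right as drawn, is a 1,3 shift of an aryl group from oxygen to sulfur in O-aryl thiono compounds.

The single change between the two structures is one substituent on the benzene ring: the methoxy member carries a methoxy group, bound through its oxygen, at the ring position where the nitro member carries a nitro group, bound through its nitrogen. That ring carbon is the direct neighbour of C9, and the changed group therefore stands next to an atom whose bonds change, while it is bonded to none of the labelled atoms. It keeps this position on the left-hand and the right-hand side of each reaction. On the left-hand side of both reactions, C9 of the ring is bonded to O8, O8 is bonded to C2, and C2 bears a methylsulfanyl group and a double bond to S3. On the right-hand side, C9 is bonded to S3, S3 is bonded to C2, and C2 bears a double bond to O8. Between the two sides, the new bond C9-S3 forms and C9-O8 breaks. O8-C2 rises to a double bond, and C2-S3 drops to a single bond.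

Right-hand side less left-hand side, taken between the reactant and the product, each at its lowest located minimum: that is either member's reaction energy; the four reaction energies are electronic energies, computed for the gas phase; lower means more negative or less positive, and a lower member is named only where the two differ by more than 1.0 kcal/mol; the same structures, those optimised at B3LYP-D3(BJ)/def2-SVP, are used at both levels. For the reaction energy at B3LYP-D3(BJ)/def2-SVP the calculation returns -14.3 kcal/mol for the methoxy member and -12.1 kcal/mol for the nitro member: a difference of 2.2 kcal/mol, and the methoxy member lies lower. At B3LYP-D3(BJ)/def2-TZVP the methoxy member shows a reaction energy of -16.5 kcal/mol, the nitro member one of -14.8 kcal/mol: a difference of 1.7 kcal/mol, and the methoxy member lies lower. The difference, the nitro member's reaction energy less the methoxy member's, is what a formal exchange would cost or give: the nitro member's reaction forwards together with the methoxy member's backwards. The step from B3LYP-D3(BJ)/def2-SVP to B3LYP-D3(BJ)/def2-TZVP changes the reaction energy of the methoxy member by -2.2 kcal/mol and that of the nitro member by -2.7 kcal/mol; the difference reads +2.2 kcal/mol at B3LYP-D3(BJ)/def2-SVP and +1.7 kcal/mol at B3LYP-D3(BJ)/def2-TZVP and so changes by 0.5 kcal/mol. From 145 reactions of this class 160 pairs were formed and counted: this change of level shifts a reaction energy by 2.4 kcal/mol and the difference within a pair by 0.1 kcal/mol, median sizes; in eight pairs out of ten the difference changes by at most 0.4 kcal/mol; ranking is possible at B3LYP-D3(BJ)/def2-SVP for 60 pairs: at B3LYP-D3(BJ)/def2-TZVP the ranking comes out the same in 51, opposite in none, too close to call in 9; this pair was itself counted for the class. Given a further pair from this class, take the difference as it stands at B3LYP-D3(BJ)/def2-SVP and use that value at B3LYP-D3(BJ)/def2-TZVP: eight pairs out of ten stay within 0.4 kcal/mol; the lower member stays the lower in 51 of 60 pairs that can be ranked; for a single reaction energy the median shift is 2.4 kcal/mol: at least twice a difference's 0.1 kcal/mol; the counts compare one setting with the other and give no verdict on either level. This pair's own difference changes by 0.5 kcal/mol between the two settings, outside the rule's 0.4 kcal/mol; and the methoxy member keeps the lower reaction energy from B3LYP-D3(BJ)/def2-SVP to B3LYP-D3(BJ)/def2-TZVP.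

How often such an estimate holds was counted on some computed cases of the class; for further cases it may hold less often.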